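Start with the groups on and next to the reacting atoms in this drawing: `CC/[N:2]=[C:5](\C)[CH-:7][N+:3]#[C:1]c1ccc(F)cc1>>CC[n:2]1[c:5](C)[cH:7][n:3][c:1]1-c1ccc(F)cc1`. C1 carries a para-fluorophenyl group and N2 carries an ethyl group. C5, the neighbour of N2, carries a methyl group. C7 has one hydrogen and the formal negative charge, and N3, which sits between C7 and C1, has the formal positive charge. As drawn, from left to right, this step is a ring closure of a C-imidoyl nitrile ylide to an imidazole. The drawing has one bond forming, C1-N2, and that bond closes the five-membered ring of the product, which runs N2, C5, C7, N3, C1. Written with alternating bonds, that ring shows how the old chain changes: C7-C5 gains double-bond character, C5-N2 drops to a single bond and the C1-N3 triple bond drops to a double bond. The product carries no formal charges, and the three groups stay on the atoms where they started.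

What I want from the calculation is plain. How high is the barrier to this step, how much energy comes out, and how far do those figures differ from level to level? The saddle point and the minima on both sides were optimised at B3LYP-D3(BJ)/def2-SVP, and each other level below is a single point on those structures. From here on, unless the sentence names something else, read every energy as electronic energy at B3LYP-D3(BJ)/def2-SVP in the gas phase and every barrier as measured from the reactant at its lowest located minimum.

The calculation gives this step a 2.4 kcal/mol barrier at B3LYP-D3(BJ)/def2-SVP in the gas phase, in electronic energy, above the reactant at its lowest located minimum. From `CC/N=C(\C)[CH-][N+]#Cc1ccc(F)cc1` to `CCn1c(C)cnc1-c1ccc(F)cc1`, the whole step comes to a reaction energy of -60.2 kcal/mol at B3LYP-D3(BJ)/def2-SVP in the gas phase, in electronic energy, between the reactant and the product, each at its lowest located minimum.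

Next come the two single-point levels that share a name up to the basis set. Taking the first of the pair, this step has a 3.8 kcal/mol barrier at M06-2X/6-311+G(d,p)//B3LYP-D3(BJ)/def2-SVP in the gas phase, in electronic energy, above the reactant at its lowest located minimum. The whole step there comes to a reaction energy of -64.5 kcal/mol at M06-2X/6-311+G(d,p)//B3LYP-D3(BJ)/def2-SVP in the gas phase, in electronic energy, between the reactant and the product, each at its lowest located minimum. How far is the barrier from the starting figure? With B3LYP-D3(BJ)/def2-SVP as the reference, M06-2X/6-311+G(d,p)//B3LYP-D3(BJ)/def2-SVP gives a barrier, counted from the reactant at its lowest located minimum, that is 1.4 kcal/mol higher, in electronic energy in the gas phase.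

Its partner, with the basis set changed, brings a 3.1 kcal/mol barrier at M06-2X/def2-TZVP//B3LYP-D3(BJ)/def2-SVP in the gas phase, in electronic energy, above the reactant at its lowest located minimum. For the whole step it brings a reaction energy of -64.1 kcal/mol at M06-2X/def2-TZVP//B3LYP-D3(BJ)/def2-SVP in the gas phase, in electronic energy, between the reactant and the product, each at its lowest located minimum. And the shift for this one? With B3LYP-D3(BJ)/def2-SVP as the reference, M06-2X/def2-TZVP//B3LYP-D3(BJ)/def2-SVP moves the barrier, counted from the reactant at its lowest located minimum, by no more than 0.7 kcal/mol, in electronic energy in the gas phase: the two values count as about the same.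

That leaves one level with another name, which shares its basis set with the level just before. This step there has a 4.3 kcal/mol barrier at ωB97M-V/def2-TZVP//B3LYP-D3(BJ)/def2-SVP in the gas phase, in electronic energy, above the reactant at its lowest located minimum. The whole step comes to a reaction energy of -65.6 kcal/mol at ωB97M-V/def2-TZVP//B3LYP-D3(BJ)/def2-SVP in the gas phase, in electronic energy, between the reactant and the product, each at its lowest located minimum. What is the shift here? With B3LYP-D3(BJ)/def2-SVP as the reference, ωB97M-V/def2-TZVP//B3LYP-D3(BJ)/def2-SVP gives a barrier, counted from the reactant at its lowest located minimum, that is 1.9 kcal/mol higher, in electronic energy in the gas phase.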